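Student: If I look only at the drawn structures of this ring closure, how high is the barrier, and what does the transition state look like?

Let me answer by way of somebody who tried just that, without any number at hand. The forecaster thought at once of two double bonds adding across each other within one molecule. The starting material is `[H]/[N:9]=[C:5](\O)C/[CH:4]=[CH:2]/C`, and the product is `C[C@H:2]1[NH:9][C@:5]2(O)C[C@@H:4]21`. In the drawing, N9 is doubly bonded to C5, which bears the hydroxyl group, and a single methylene group joins C5 to C4 of the alkene. C2 is the other alkene carbon and bears the methyl group. C5-C4 forms and C2-N9 forms. C4-C2 drops to a single bond, and so does C5-N9. The product is bicyclic as drawn: a four-membered ring that holds the nitrogen shares one edge with a three-membered ring.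

The forecaster reasoned that a thermal addition of two pi bonds of this kind would be a disfavoured route. It reasoned that the saddle point should therefore sit high in energy, with one new bond more developed than the other. The forecaster argued that the tether of one carbon would force the two pi systems into a poor approach, which should push the barrier up further. On the two new bonds, the forecaster pictured the electrophilic carbon C5 closing onto its close neighbour C4 as a short, forced contact. It expected the contact between the nitrogen and the methyl-bearing carbon to be the longer of the two at the saddle point. The forecaster judged that the bicyclic product would be costly to make, so that the transition state should lie toward the product side.

Now to the calculation, geometry first. In the optimised saddle point the reacting atoms form a ring of four atoms, and the carbon-carbon contact stands as C5-C4 at 2.29 Å at the transition state. The forecast of 1.95 Å for C5-C4 is 0.34 Å shorter than the calculated value. The other new bond appears as C2-N9 at 1.60 Å. For this carbon-nitrogen distance, the forecast of 2.20 Å for C2-N9 is 0.60 Å longer than the calculated value.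

How far has each bond come? A word on terms is needed: by bond order is meant the Wiberg bond order in the IAO basis, by charge the IAO charge, at B3LYP-D3(BJ)/def2-SVP. Counted that way, C5-C4 has made 22% of its change in bond order at the transition state, while C2-N9 has made 80% of its change in bond order. The computed measure of evenness is a synchronicity of 0.43 at the transition state, and on average the two forming bonds stand at 51% of their change in bond order at the transition state. As to where the saddle point lies along the path, the blind forecast that the transition state would be late does not hold: this is a central transition state.

That leaves your question about the height. A convention comes before the energies: what follows is electronic energy at ωB97M-V/def2-TZVP on geometries from B3LYP-D3(BJ)/def2-SVP in the gas phase wherever nothing else is named, with each barrier counted from the minimum at the reactant end of the path. The product end of the path lies at a 27.3 kcal/mol reaction energy in electronic energy between the minima at the two ends of the path at ωB97M-V/def2-TZVP//B3LYP-D3(BJ)/def2-SVP in the gas phase. Two other functionals were tried on the same geometries, and one of them yields a barrier in electronic energy above the minimum at the reactant end of the path at B3LYP-D3(BJ)/def2-SVP in the gas phase that comes to 59.1 kcal/mol. The second yields a barrier in electronic energy above the minimum at the reactant end of the path at M06-2X/def2-TZVP//B3LYP-D3(BJ)/def2-SVP in the gas phase that comes to 60.9 kcal/mol. The reference functional of this account has a barrier in electronic energy above the minimum at the reactant end of the path at ωB97M-V/def2-TZVP//B3LYP-D3(BJ)/def2-SVP in the gas phase that comes to 59.5 kcal/mol. The blind forecast of 58.0 kcal/mol for the barrier in electronic energy above the minimum at the reactant end of the path at ωB97M-V/def2-TZVP//B3LYP-D3(BJ)/def2-SVP in the gas phase lies 1.5 kcal/mol under the calculated value and counts as a hit.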